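A: `[H]/N=[C:10](/[NH:5][N:6]=O)[CH3:1]>>O=[N:6][CH3:1].N=[C:10]=[NH:5]` is the first reaction, and `CC[C@@H](C)[NH:8][CH:11]=O>>CC[C@@H](C)[N:8]=[C:11]=O.[H][H]` is the second reaction.

B: Begin with C10 and the groups it bears.

A: The starting material of the first reaction is `[H]/N=[C:10](/[NH:5][N:6]=O)[CH3:1]`. Its central carbon is C10. C10 carries the methyl group, whose carbon is C1, a nitrogen joined by a double bond and capped with a hydrogen, and the nitrogen N5 through a single bond.

B: Stay on N5 and the nitroso group beyond it.

A: N5 bears a hydrogen and N6, and N6 is doubly bonded to oxygen. Every hydrogen in the drawing sits on C1 or on a nitrogen.

B: Now the bonds at N6 and C1.

A: C1-N6 forms. N5-N6 breaks. C1-C10 breaks, so the methyl group leaves C10 and ends on N6. N5-C10 rises to a double bond. The capped nitrogen keeps its double bond to C10 and its hydrogen, and the nitrogen-oxygen double bond at N6 stays as well. At the end C10 has double bonds to both its nitrogens in `N=[C:10]=[NH:5]`, and the methyl group sits on the nitroso group in `O=[N:6][CH3:1]`. C1, C10, N5 and N6 are the reacting atoms, and at the transition state they form a ring of four atoms.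

B: The hydrogens on C1 and on N5 stay where they are through all of those bond changes.

A: Each barrier is counted from the minimum at the reactant end of the path; all stand at ωB97M-V/def2-TZVP on geometries from B3LYP-D3(BJ)/def2-SVP in the gas phase. Zero-point and thermal terms come from a frequency calculation at B3LYP-D3(BJ)/def2-SVP, at 298.15 K. From electronic energy to free energy, the first reaction's barrier in kcal/mol reads 84.7 (electronic energy), 80.1 (zero-point energy added), 80.6 (enthalpy), 79.8 (free energy, harmonic, 1 atm), 79.7 (free energy, low modes after Grimme, 1 M).

B: On to the second reaction: N8 and the formyl group on it.

A: Its starting material is `CC[C@@H](C)[NH:8][CH:11]=O`. N8 bears the hydrogen H8, the formyl carbon C11 and a sec-butyl group, joined through the stereocentre of that chain. C11 bears H11 and a doubly bonded oxygen.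

B: Name the bonds at H8 and H11.

A: H8-H11 forms. C11-H11 breaks and N8-H8 breaks. N8-C11 rises to a double bond. The carbon-oxygen double bond on C11 stays. The atoms H8, H11, N8 and C11 form a ring of four atoms at the transition state. At the end N8 is doubly bonded to C11 and C11 is still doubly bonded to its oxygen in `CC[C@@H](C)[N:8]=[C:11]=O`, while H8 and H11 stand joined in `[H][H]`.

B: The sec-butyl group keeps its hydrogens on the carbons that hold them at the start.

A: The barrier of the second reaction, kind by kind, in kcal/mol: 84.0 (electronic energy), 77.2 (with zero-point energy), 77.3 (enthalpy), 76.8 (free energy, harmonic, 1 atm), 77.0 (free energy, low modes after Grimme, 1 M). From 1 atm to 1 M neither free-energy barrier moves: in each reaction one species becomes one saddle point. What is left of the last step once the standard state is set aside, about -0.1 in the first reaction and about +0.1 kcal/mol in the second, is the low modes' treatment after Grimme.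

B: Lay the nitroso group of the first reaction beside the formyl group of the second reaction.

A: Both drawings hold a carbon-nitrogen bond that rises to a double bond, and both reach a ring of four atoms at the transition state. In each drawing two bonds break and one forms. The first reaction opens a carbon-carbon bond and a nitrogen-nitrogen bond, and its new bond joins carbon to nitrogen. The second reaction opens a carbon-hydrogen bond and a nitrogen-hydrogen bond, and its new bond joins hydrogen to hydrogen. The first reaction carries a methyl group from carbon to nitrogen, a move between heavy atoms. The first reaction holds three nitrogens and an oxygen on nitrogen; the second reaction holds a single nitrogen and an oxygen on carbon. At the atoms that change, one or more of the bonds that form or break in the second reaction end at a hydrogen atom, in the first reaction none does; both start from one molecule and end as more than one; the two are paired because their electronic barriers lie within 5.0 kcal/mol, their heavy atoms within three, they share no molecule and are not of one class. The two barriers, within 1.0 kcal/mol of each other in electronic energy, lie 2.7 kcal/mol apart in free energy (low modes after Grimme, 1 M), the first reaction's the higher. Step by step, the first reaction's barrier less the second's changes by +2.2 with zero-point energy, by +0.4 on the way to enthalpy, by -0.3 on the way to free energy and by -0.3 kcal/mol in the last step: together +2.0 kcal/mol, from +0.7 kcal/mol in electronic energy to +2.7 kcal/mol in free energy (low modes after Grimme, 1 M); a plus raises the first reaction's barrier against the second's. No other step moves the gap as far as zero-point energy does; among pairs of this kind (a hydrogen at the changing bonds in one reaction alone; both from one molecule to more than one) chosen as this one is, computed alike, in which one step leads at all, it is that step in 81 of every 100. Zero-point energy shifts the second reaction's barrier by -6.8 and the first reaction's by -4.6 kcal/mol; the lower of the two steps is the second reaction's.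

B: C11-H11 breaks at the formyl carbon, the atom that also holds the doubly bonded oxygen and N8.

A: Before anything changes the first reaction has five bonds to hydrogen as drawn, the second eleven. Above 2,500 cm-1 the first reaction has five modes in the reactant and five at the saddle point, the second eleven and nine; in both the first count equals the number of bonds to hydrogen atoms; in the second reaction two bonds to hydrogen break, C11-H11 and N8-H8, and two such modes are missing at the saddle point; in the first reaction none breaks and none is missing. The first reaction's zero-point step has +0.1 from the modes above 2,500 cm-1 and -4.7 kcal/mol from all other modes together, the second's -9.4 and +2.6 kcal/mol: the part of the modes above 2,500 cm-1 is the lower in the second reaction. In this pair, as in 82 of 100 of its kind, the lower zero-point step is that of the reaction with a hydrogen among the atoms whose bonds form or break; here every pair of the kind is counted, whichever step leads, and only the two zero-point steps are compared. The modes above 2,500 cm-1 are the stretches of the bonds to hydrogen; in the second reaction the two bonds to hydrogen that break have no such stretch at the saddle point, and these stretches' zero-point energy comes off the barrier; all other modes together close again 7.3 kcal/mol of the gap of 9.5 kcal/mol that the modes above 2,500 cm-1 put between the two zero-point steps.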